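`C[C@@:1]12[CH:2]=[CH:10][C@@H:8]([O:9][C:3]1=O)[CH:11]=[C:5]2C(F)(F)F>>C[c:1]1[cH:2][cH:10][cH:8][cH:11][c:5]1C(F)(F)F.O=[C:3]=[O:9]`

`C[C@:1]12[CH:2]=[CH:10][C@H:8]([O:9][C:3]1=O)[CH:11]=[C:5]2c1cccs1>>C[c:1]1[cH:2][cH:10][cH:8][cH:11][c:5]1-c1cccs1.O=[C:3]=[O:9]`

The two reactions drawn here belong to one class: read from left to right, each is a retro-Diels-Alder loss of carbon dioxide from the bicyclic adduct of a 2-pyrone and an alkyne.

The trifluoromethyl member and the 2-thienyl member share one skeleton. C1 and C8 are its bridgehead atoms, linked by three two-atom bridges: the alkene bridge of C2 and C10, the alkene bridge of C5 and C11, and the lactone bridge of C3 and O9. C1 carries a methyl group, C8 carries a hydrogen, and C3 carries a carbonyl oxygen. In both members C1-C3 and C8-O9 break, and no bond forms between atoms that were apart. The bridge of C3 and O9 leaves as carbon dioxide, in which O9-C3 rises to a double bond. The six carbons C1, C2, C10, C8, C11 and C5 stay in one ring, which becomes a benzene ring: C1-C2, C1-C5, C10-C8 and C8-C11 gain double-bond character, while C2-C10 and C5-C11, drawn double in the reactant, become bonds of that ring. The one group that differs stands on C5. In the trifluoromethyl member it is a carbon with three fluorines; in the 2-thienyl member it is a five-membered sulfur ring, bound through the carbon next to its sulfur. C5 is an end of neither breaking bond; it is bonded directly to C1, one end of C1-C3, and stands two bonds from C8, one end of C8-O9. The products are carbon dioxide and a benzene ring with the methyl group on C1 and the varied group on the adjacent ring atom C5.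

The barriers are given at B3LYP-D3(BJ)/def2-SVP, in the gas phase, all of them; no lower barrier is named where the two lie within 1.0 kcal/mol; a barrier means, for both members, the height above the reactant at its lowest located minimum; the geometries come from B3LYP-D3(BJ)/def2-SVP for both kinds of energy, the harmonic frequencies from the same level; 298.15 K and 1 atm, ideal gas, are the conditions of the free energies.

In electronic energy the barrier is 14.9 kcal/mol for the trifluoromethyl member and 13.8 kcal/mol for the 2-thienyl member: the two lie 1.1 kcal/mol apart, and the 2-thienyl member has the lower barrier.

The barriers in free energy are 13.0 kcal/mol for the trifluoromethyl member and 11.9 kcal/mol for the 2-thienyl member; the gap is 1.1 kcal/mol, and the lower barrier is the 2-thienyl member's.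

The barriers move by -1.9 kcal/mol for the trifluoromethyl member and by -1.9 kcal/mol for the 2-thienyl member between electronic energy and free energy: taken as the 2-thienyl member's barrier less the trifluoromethyl member's, the gap is -1.1 kcal/mol before the change and after, the same to the tenth.

Taking the counted pairs of the class together, 329 pairs of 247 reactions, a gap moves by 0.2 kcal/mol in the median where a barrier moves by 1.9 kcal/mol (sizes alone), and by 0.4 kcal/mol or less in eight pairs of ten; of the 129 pairs with a called gap in electronic energy the order is the same in free energy for 103, the other way round for none and too close to call for 26; this pair is one of those counted.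

As for a further pair of this class, carry the gap over from electronic energy to free energy unchanged and allow 0.4 kcal/mol, which covers eight cases of ten; a barrier by itself moves by 1.9 kcal/mol in the median, at least twice as far as a gap (0.2 kcal/mol); what is counted is what the change of the kind of energy does to a pair's gap, not the error of the harmonic treatment.

With 0.0 kcal/mol, the move of this pair's gap lies within the allowance of 0.4 kcal/mol; the pair's order holds: the 2-thienyl member has the lower barrier in electronic energy and in free energy.

How often such an estimate holds was counted on some computed cases of the class; for further cases it may hold less often.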